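I start at the reactant end, with every bond still as drawn. One partner is `N#CC[N:6]=[N+:5]=[N-:8]`. It is an azide. N6 carries the methylene group that holds the cyano group. N5 sits in the middle with the positive formal charge. N8 is the terminal nitrogen with the negative formal charge. The other partner is `c1ccc([C:7]#[CH:3])nc1`. It is a terminal alkyne. C3 bears the hydrogen. C7 bears the pyridine ring.

Now the product, `N#CC[n:6]1[n:5][n:8][c:7](-c2ccccn2)[cH:3]1`. I trace its new ring: N6, N5, N8, C7, C3, and back to N6. That is a five-membered ring. N6-C3 is a new bond. N8-C7 is a new bond. The triple bond between C3 and C7 is no longer a triple bond in the drawing. The substituted nitrogen ends up next to the carbon with the hydrogen, and the terminal nitrogen ends up next to the carbon with the pyridine ring.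

I write down my questions. Where on the path does the transition state lie? How high is it? Do the two new bonds change together or one after the other?

I need conventions for what comes next. On bonding, bond orders are Wiberg bond orders in the IAO basis. On energies, barriers are counted from the complex of the two partners; unless something else is named they are given in electronic energy, in the gas phase, at B3LYP-D3(BJ)/def2-SVP.

I walk the path from the reactant side. I look at the two gaps between the partners, nitrogen to carbon at each end of the azide. The calculation finds that at 4% of the stretch of the path in which the bonds change the electronic energy at B3LYP-D3(BJ)/def2-SVP in the gas phase is 14.8 kcal/mol above the complex of the two partners, with N6-C3 at 2.41 Å (bond order 0.09), N8-C7 at 2.55 Å (0.07).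

Next I want the top of the profile and its place on the path. In the calculation, the transition state comes at 29% of the stretch of the path in which the bonds change. The climb to that point comes out as a 19.7 kcal/mol barrier in electronic energy above the complex of the two partners at B3LYP-D3(BJ)/def2-SVP in the gas phase. A single-point energy on the same geometry yields a 23.3 kcal/mol barrier in electronic energy above the complex of the two partners at ωB97M-V/def2-TZVP//B3LYP-D3(BJ)/def2-SVP in the gas phase.

I move on to the product side of the summit. The thing to watch is again the pair of nitrogen-carbon contacts, and with them the energy. Computed values say that at 74% of the stretch of the path in which the bonds change the electronic energy at B3LYP-D3(BJ)/def2-SVP in the gas phase is 17.9 kcal/mol below the complex of the two partners, with N6-C3 at 1.66 Å (bond order 0.93), N8-C7 at 1.72 Å (0.90).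

One question is still open, the one on the order of the two bonds. I settle it with the whole path in view: along the path N6-C3 and N8-C7 change together.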